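How high is the barrier of this step, and how much does that answer depend on the calculation behind it?

Start from the groups in the drawing: `C[Si](C)(C)C[C:2]1=[CH:7][C@@H:4](C)[C:9](=[O:3])[CH2:8]1>>C[Si](C)(C)C[C:2](/[CH:7]=[CH:4]/C)=[CH2:8].[C-:9]#[O+:3]`. As drawn, from left to right, this step is a cheletropic loss of carbon monoxide from a cyclic ketone to a diene.

The reactant is a ring of five carbon atoms. Going round it, C2 is double-bonded to C7, C7 is joined to C4, C4 to the carbonyl carbon C9, C9 to C8, and C8 back to C2. C9 carries O3 as its carbonyl oxygen. The carbonyl carbon has two different neighbours in the ring. On one side, C4 bears a methyl group and one hydrogen, and it is a stereocentre. On the other side, C8 is a ring methylene with two hydrogens and no substituent. C7 bears one hydrogen. C2 bears a trimethylsilylmethyl group, whose methylene carbon links the silicon to the ring, and the bonds of that group stay as drawn on both sides of the reaction.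

Both ring bonds to the carbonyl carbon are lost: C4-C9 breaks and C8-C9 breaks. C9 and O3 end up as carbon monoxide, and C9-O3 rises to a triple bond. The remaining four ring carbons form an open chain, in which C7-C2 drops to a single bond. New in that chain are two double bonds. C4-C7 rises to a double bond, drawn trans, and C4 is no longer a stereocentre. C2-C8 rises to a double bond, which makes C8 a methylene end.

Barriers from the reactant at its lowest located minimum, in electronic energy, in the gas phase, on geometries optimised at B3LYP-D3(BJ)/def2-SVP. 50.6 kcal/mol at B3LYP-D3(BJ)/def2-SVP, 54.5 kcal/mol at ωB97M-V/def2-TZVP: this step's barrier moves by +3.9 kcal/mol between the two. In its class, 378 steps computed alike, the same change comes to +2.5 kcal/mol in the median and to between +1.2 kcal/mol and +3.4 kcal/mol in eight of ten: this step lies over the upper end of that span. A next step of this class computed alike: its barrier at B3LYP-D3(BJ)/def2-SVP plus the class's median, give or take 1.3 kcal/mol, is what to expect at ωB97M-V/def2-TZVP: it held in eight of ten or more of these steps. For this step the sum did not come within the allowance: 53.1 kcal/mol, 1.4 kcal/mol from its barrier at ωB97M-V/def2-TZVP.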